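`C=C1O[CH2:8][N+:4]1(C)[O-:2]`

C8-O2 forms and C8-N4 breaks in this step: `C=C1O[CH2:8][N+:4]1(C)[O-:2]>>C=C1O[CH2:8][O:2][N:4]1C`. A class here gathers steps in which the same bonds change; in this step a carbon-oxygen bond forms and a carbon-nitrogen bond breaks; its fellow members are steps that start from one molecule, from a public data set, recomputed here. For the class it counts which bonds change and which of them share an atom, nothing else in the molecule; no member has more than 10 non-hydrogen atoms.

What is the starting molecule? It is a four-membered ring of two carbons, one oxygen and one nitrogen, and one of the ring carbons carries an exocyclic methylene group. That carbon stands between the ring oxygen and N4. The other ring carbon is C8, a methylene unit between the ring oxygen and N4.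

What sits at the reacting atoms? N4 has four bonds: to C8, to the ring carbon with the exocyclic methylene group, to a methyl group and to O2. It carries the formal positive charge. O2 is bonded to N4 alone and carries the formal negative charge, which makes the reactant an amine oxide. C8 bears two hydrogens.

Which atom changes its partner? C8 does: it parts from N4 and binds O2, while O2 keeps its bond to N4.

What is new in the product? The ring is now five-membered, with two carbons, two oxygens and one nitrogen. O2 links C8 and N4 inside it, C8 bears two oxygens, and N4 carries no formal charge.

Geometries from B3LYP-D3(BJ)/def2-SVP; on them electronic energies in the gas phase, barriers from the minimum at the reactant end of the path.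

This step's barrier is 48.4 kcal/mol at M06-2X/def2-TZVP and 46.3 kcal/mol at ωB97M-V/def2-TZVP: it moves by -2.1 kcal/mol. That move has a median of -2.1 kcal/mol in its class (145 steps computed alike) and runs from -3.2 kcal/mol to +0.1 kcal/mol in eight of ten: this step lies inside that span. The class's median move, -2.1 kcal/mol, is smaller than the allowance, so it is the allowance that counts; what carries over to a next step computed alike is the barrier at M06-2X/def2-TZVP plus the class's median, with an allowance of 2.2 kcal/mol, as an estimate of the barrier at ωB97M-V/def2-TZVP: it held in eight of ten or more of these steps. If nothing is added, this step's barrier at M06-2X/def2-TZVP is 2.1 kcal/mol off the one at ωB97M-V/def2-TZVP; once the median is added the distance is 0.0 kcal/mol (the sum: 46.3 kcal/mol): within the allowance. This step is one of the 145 steps counted.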